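The bonds to be made and broken run between the labelled atoms of this reaction: `O=C/[CH:1]=[CH:10]/[CH:8]=[CH:3]\[CH:7]=[C:6]=[O:9]>>O=C[C@@H:1]1[C:6](=[O:9])[CH:7]=[CH:3][CH:8]=[CH:10]1`.

As drawn, from left to right, this step is a six-electron ring closure of a dienylketene to a cyclohexa-2,4-dienone.

Which bond is new? C6-C1 forms. It joins C6, the central carbon of the ketene unit, to C1, the carbon at the other end of the six-carbon chain. One bond forms in this step and none breaks: every other change between the two drawings is a change of bond order.

Which bonds change their order as drawn? The reactant is a chain of alternating bonds: C1 to C10 double, C10 to C8 single, C8 to C3 double, C3 to C7 single, C7 to C6 double. C10-C1 drops to a single bond, C3-C8 drops to a single bond, and C6-C7 drops to a single bond. C8-C10 rises to a double bond, and C7-C3 rises to a double bond. The reactant is drawn with three carbon-carbon double bonds and the product with two, and the product has the new ring bond C6-C1 as well.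

What does the product look like? It has a six-membered ring, made up of C1, C6, C7, C3, C8 and C10. C6 is now a ring ketone carbon that carries O9. Its ring neighbours are C7 on one side and C1 on the other. The two ring double bonds are C7-C3 and C8-C10. C1 is a ring carbon with four different attachments: C6, C10, a hydrogen and the formyl group.

What sits on the reacting atoms? C1 bears the formyl group and one hydrogen, on both sides of the reaction. The formyl group is drawn the same in reactant and product. C6 bears O9 and no hydrogen in either structure. C7, next to C6, bears one hydrogen, and so does C10, next to C1. C3 and C8, in the middle of the chain, each bear one hydrogen as well, and the chain carries no other substituent.

How is the chain drawn in the reactant? C3-C8 has C10 and C7 cis to each other, and C10-C1 has C8 and the formyl group trans to each other. In the transition state the formyl group's C=O is s-cis to the reacting double bond C10-C1.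

Counted from the minimum at the reactant end of the path, the energies are electronic, at B3LYP-D3(BJ)/def2-SVP in the gas phase; how far a bond has come is measured by the share made of its change in Wiberg bond order from end to end of the path. The barrier comes to 6.4 kcal/mol, the reaction energy to -23.4 kcal/mol. At the saddle point C6-C1 measures 2.25 Å (bond order 0.26).

The forming bond has come 25% of its way at the saddle point; the 94 steps of its class computed alike show a median of 28%, eight of ten between 25% and 29%: this step lies at the lower edge of that span, within a point of its end. Halved at the median of their reaction energies, -28.2 kcal/mol, these steps show a median of 27% at the saddle points of the more downhill half and of 28% in the other half: within a point of each other: in this class the two halves do not part; this step is of the less downhill half. From class to class: of the 87 classes computed alike, the third whose median reaction energies are the most downhill (-107.9 kcal/mol to -31.5 kcal/mol) has its classes' saddle points at a median of 27%, the middle third 39%, the third at the uphill end (-9.5 kcal/mol to +39.7 kcal/mol) 51%; this step's class, at -28.2 kcal/mol, is of the middle third; for related steps textbooks know this direction, the more downhill the earlier the saddle point, as the Hammond postulate. In this step's class the bonds have come within 3 points of the class's median in eight of ten or more of the steps: so much to allow for on a next step of the class.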